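A cyano group sits on one reacting carbon and a pentafluoroethyl group on another in the reaction as drawn: `C/[N+:2]([CH2-:4])=[CH:5]\C#N.FC(F)(F)C(F)(F)[CH:1]=[CH2:7]>>C[N:2]1[CH2:4][CH2:7][C@@H:1](C(F)(F)C(F)(F)F)[C@@H:5]1C#N`. As drawn, from left to right, this step is a 1,3-dipolar cycloaddition of an azomethine ylide to an alkene.

The azomethine ylide is `[CH2-:4]/[N+:2](C)=[CH:5]/C#N`. Its reacting stretch has three atoms, with N2 in the centre. N2 carries a methyl group and a formal positive charge. On one side N2 is bonded to C4, a methylene end with a formal negative charge. On the other side a double bond joins N2 to C5, and C5 bears one hydrogen and the cyano group. One end of the ylide therefore has only hydrogens on it, and the other end has the cyano group.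

The alkene is `[CH2:7]=[CH:1]C(F)(F)C(F)(F)F`. Its two reacting atoms are C1 and C7, joined by a double bond. C1 bears one hydrogen and the pentafluoroethyl group, and C7 is a methylene end with two hydrogens. The fluorine-bearing carbons are attached at C1 and take part in none of the bond changes.

Two new carbon-carbon bonds appear in the drawing. C5-C1 forms between the carbon with the cyano group and the carbon with the fluorinated chain, and C4-C7 forms between the two methylene ends. The C1-C7 double bond drops to a single bond, and so does the N2-C5 double bond. The C4-N2 bond is drawn single on both sides of the arrow. The product, `C[N:2]1[CH2:4][CH2:7][C@@H:1](C(F)(F)C(F)(F)F)[C@@H:5]1C#N`, is a neutral five-membered ring of N2 and four carbons, with the cyano group on C5 and the pentafluoroethyl group on the adjacent C1, both centres drawn with a defined configuration.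

Counted from the complex of the two partners: electronic energies, gas phase, geometries from B3LYP-D3(BJ)/def2-SVP throughout. At M06-2X/def2-TZVP the saddle point lies 2.4 kcal/mol below the separated molecules and above the complex to which they first bind, 5.0 kcal/mol below them: the barriers here count from that complex. At M06-2X/def2-TZVP this step's barrier is 2.6 kcal/mol, at ωB97M-V/def2-TZVP 2.4 kcal/mol: a move by -0.2 kcal/mol. Over 308 steps of the class, computed alike, that change has a median of -0.3 kcal/mol; its middle eight tenths run from -0.6 kcal/mol to +0.2 kcal/mol: this step lies inside that span. The class's median move, -0.3 kcal/mol, is small: what counts on a next step of this class computed alike is the allowance: the barrier at M06-2X/def2-TZVP with the median added came within 0.5 kcal/mol of the barrier at ωB97M-V/def2-TZVP in eight of ten or more of these steps. This step's own sum, 2.3 kcal/mol, misses its barrier at ωB97M-V/def2-TZVP by 0.1 kcal/mol: within the allowance; with nothing added the two barriers lie 0.2 kcal/mol apart; this step is one of the 308 steps counted.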